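Which groups sit on the reacting atoms of `C[C:7](=[CH2:3])[C:2](F)=[CH2:9].CC/[CH:1]=[N:6]/C>>CC[C@H:1]1[CH2:3][C:7](C)=[C:2](F)[CH2:9][N:6]1C`? C3 and C9 are the bare methylene ends of the chain. C7, beside C3, carries a methyl group, and C2, beside C9, carries a fluorine. In the other molecule C1 carries an ethyl group and N6 a methyl group.

What must change? C3-C1 and C9-N6 form as new bonds. C1-N6 drops to a single bond. C3-C7 drops to a single bond, C2-C9 drops to a single bond, and C7-C2 rises to a double bond. A ring of six atoms closes in the product, with the ethyl group on C1.

The step drawn here, read from left to right, is a hetero-Diels-Alder reaction of a diene with a heterodienophile.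

What should the structures alone lead one to look for? The forecaster reasoned that the imine would be an unactivated, neutral partner. It reasoned that only alkyl groups would stand on C1 and N6 and that no protonation or Lewis acid would lower the empty orbital. The forecaster judged the diene to be essentially a plain alkyl diene, since the methyl group should donate weakly and the fluorine should withdraw inductively. The forecaster expected the barrier of a thermal reaction between two partners without electronic matching. For the overall energy, two sigma bonds replacing two pi bonds should release a great deal. The forecaster expected a smaller gain than in all-carbon cases because the carbon-nitrogen pi bond would be relatively strong and the new carbon-nitrogen sigma bond would be weaker than a carbon-carbon one. The forecaster thought a vinylic fluorine would be comfortable in the product. The forecaster concluded that the step should be clearly exothermic but moderated.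

How high is the saddle point? Unless something else is named, an energy here is an electronic energy at ωB97M-V/def2-TZVP on geometries from B3LYP-D3(BJ)/def2-SVP in the gas phase and a barrier is counted from the separated molecules. The path computed for this step runs through the endo saddle point. For this saddle point the calculation gives a barrier of 29.7 kcal/mol at ωB97M-V/def2-TZVP//B3LYP-D3(BJ)/def2-SVP in the gas phase, in electronic energy, above the separated molecules. The blind forecast of 31.5 kcal/mol for the barrier in electronic energy above the separated molecules at ωB97M-V/def2-TZVP//B3LYP-D3(BJ)/def2-SVP in the gas phase lies 1.8 kcal/mol over the calculated value and counts as a hit.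

What do the other kinds of energy make of the same saddle point? Zero-point energy is the next term, and with it the path shows a barrier of 31.3 kcal/mol at ωB97M-V/def2-TZVP//B3LYP-D3(BJ)/def2-SVP in the gas phase, in electronic energy with zero-point energy, above the separated molecules. Enthalpy brings a barrier of 30.5 kcal/mol at ωB97M-V/def2-TZVP//B3LYP-D3(BJ)/def2-SVP in the gas phase, in enthalpy, above the separated molecules. Free energy comes next, with a barrier of 44.7 kcal/mol at ωB97M-V/def2-TZVP//B3LYP-D3(BJ)/def2-SVP in the gas phase, in free energy (harmonic, 1 atm), above the separated molecules. Treating the low modes separately leaves a barrier of 45.0 kcal/mol at ωB97M-V/def2-TZVP//B3LYP-D3(BJ)/def2-SVP in the gas phase, in free energy (low modes after Grimme, 1 atm), above the separated molecules.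

What does the standard state do? The standard state names the reference amount at which a free energy is counted: a fixed pressure for a gas, a fixed concentration for a dissolved species. On the concentration standard the path shows a barrier of 42.8 kcal/mol at ωB97M-V/def2-TZVP//B3LYP-D3(BJ)/def2-SVP in the gas phase, in free energy (harmonic, 1 M), above the separated molecules. With the low modes treated separately, the same standard yields a barrier of 43.1 kcal/mol at ωB97M-V/def2-TZVP//B3LYP-D3(BJ)/def2-SVP in the gas phase, in free energy (low modes after Grimme, 1 M), above the separated molecules.

Where does the step lead? The path ends with a reaction energy of -31.7 kcal/mol at ωB97M-V/def2-TZVP//B3LYP-D3(BJ)/def2-SVP in the gas phase, in electronic energy, between the minima at the two ends of the path. A second calculation yields a reaction energy of -31.4 kcal/mol at B3LYP-D3(BJ)/def2-SVP in the gas phase, in electronic energy, between the minima at the two ends of the path. The relaxed molecules show a reaction energy of -32.3 kcal/mol at ωB97M-V/def2-TZVP//B3LYP-D3(BJ)/def2-SVP in the gas phase, in electronic energy, between the separate, relaxed molecules of the two sides. The blind forecast of -28.0 kcal/mol for the reaction energy in electronic energy between the separate, relaxed molecules of the two sides at ωB97M-V/def2-TZVP//B3LYP-D3(BJ)/def2-SVP in the gas phase lies 4.3 kcal/mol over the calculated value.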